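The 2-methoxyphenyl member is `COc1ccccc1[C:8]1([C:1](=O)[N:7]=[N+:2]=[N-:5])CC1>>COc1ccccc1[C:8]1([N:7]=[C:1]=O)CC1.[N:2]#[N:5]`, and the methoxymethyl member is `COC[C:8]1([C:1](=O)[N:7]=[N+:2]=[N-:5])CC1>>COC[C:8]1([N:7]=[C:1]=O)CC1.[N:2]#[N:5]`. Each of the two reactions drawn here, read from left to right, is a Curtius rearrangement.

The single change between the two structures is the group on C8. The 2-methoxyphenyl member carries a benzene ring there, with a methoxy group on the ring carbon next to the point of attachment. The methoxymethyl member carries a methylene carbon there, joined to the oxygen of a methoxy group. All other atoms are common to both.

Each starting molecule is an acyl azide built on a cyclopropane ring. C8 is one of the three ring carbons, and it bears the changed group and the carbonyl carbon C1. C1 holds the carbonyl oxygen and the azide chain, which runs from N7 through N2 to N5.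

In both members, one bond forms and two break: C8-N7 forms, while C8-C1 and N7-N2 break. C1-N7 rises to a double bond. C8 therefore exchanges C1 for N7 as a neighbour, and the changed group sits directly on this atom, which gains one bond and loses one. The group's own bonds stay as drawn, and so does the cyclopropane ring.

Each member gives an isocyanate, with N7 now on C8 and C1 doubly bonded to both N7 and its oxygen. The second product is dinitrogen, made up of N2 and N5 joined by a triple bond.

No structure is optimised anew for the other kind of energy: geometries and harmonic frequencies are those of B3LYP-D3(BJ)/def2-SVP; a barrier means, for both members, the height above the reactant at its lowest located minimum; which barrier is the lower is said only for gaps over 1.0 kcal/mol; the numbers compared are barriers at B3LYP-D3(BJ)/def2-SVP in the gas phase; for the free energies every molecule counts as an ideal gas at 1 atm and 298.15 K. In electronic energy one finds a barrier of 39.9 kcal/mol for the 2-methoxyphenyl member and of 41.2 kcal/mol for the methoxymethyl member; the 2-methoxyphenyl member's is the lower by 1.3 kcal/mol. The barriers in free energy are 35.9 kcal/mol for the 2-methoxyphenyl member and 37.4 kcal/mol for the methoxymethyl member; the gap is 1.5 kcal/mol, and the lower barrier is the 2-methoxyphenyl member's. The change from electronic energy to free energy moves the 2-methoxyphenyl member's barrier by -4.0 kcal/mol and the methoxymethyl member's by -3.8 kcal/mol; taken as the methoxymethyl member's barrier less the 2-methoxyphenyl member's, the gap is +1.3 kcal/mol in electronic energy and +1.5 kcal/mol in free energy, a move of 0.2 kcal/mol. Taking the counted pairs of the class together, 297 pairs of 203 reactions, by size, the median move is 3.7 kcal/mol for a barrier and 0.4 kcal/mol for a gap, and eight gaps of ten move by 0.6 kcal/mol or less; of the 146 pairs whose gap is called in electronic energy, the order in free energy is the same in 126, the reverse in none and too close to call in 20; this pair is among those counted. If a further pair of this class is in question, take the gap in electronic energy as the estimate of the gap in free energy, usually to within 0.6 kcal/mol; the barriers themselves move at least twice as far: 3.7 kcal/mol in the median against 0.4 kcal/mol; what is counted is what the change of the kind of energy does to a pair's gap, not the error of the harmonic treatment. Worked on this pair: a move of 0.2 kcal/mol, within the allowance of 0.6 kcal/mol; the 2-methoxyphenyl member has the lower barrier in electronic energy and in free energy alike: the order holds.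

How often such an estimate holds was counted on some computed cases of the class; for further cases it may hold less often.

B3LYP-D3(BJ)/def2-SVP puts the electronic barriers too high: on the same geometries ωB97M-V/def2-TZVP gives 32.4 kcal/mol for the 2-methoxyphenyl member and 32.3 kcal/mol for the methoxymethyl member. By those values the two barriers are too close to rank. In free energy, by the same corrections as above, they become 28.4 kcal/mol for the 2-methoxyphenyl member and 28.5 kcal/mol for the methoxymethyl member, so there the two barriers are too close to rank.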